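Which bonds have to be made and broken in `C[C:5]#[N+:8][CH-:4]/[C:6](C)=[C:1](/c1ccc(C#N)cc1)[CH3:7]>>C/[CH:5]=[N:8]/[CH:4]=[C:6](/C)[C:1](c1ccc(C#N)cc1)=[CH2:7]`?

The bond to make is H7-C5, and the bond to break is H7-C7. The step drawn here, read from left to right, is a [1,6] shift of hydrogen from a methyl group, cis to the dipole on the far carbon of the vinyl group, to the nitrile carbon of a C-vinyl nitrile ylide, giving a 2-azatriene.

In the ylide, C5 carries a methyl group and is joined to N8 by a triple bond. N8 bears the formal positive charge, and C4, a carbon with one hydrogen, bears the formal negative charge. C4 is joined by a single bond to C6, which carries a methyl group of its own and is joined to C1 by a double bond. C1 carries a phenyl group with a cyano group para to C1, and it also carries the methyl carbon C7, which holds H7. The chain between the two ends of the shift has six atoms: C7, C1, C6, C4, N8 and C5.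

H7 passes from C7 to C5. C7 becomes a methylene end, as C7-C1 rises to a double bond. C6-C4 rises to a double bond, and C1-C6 drops to a single bond. The triple bond at C5 is drawn as a carbon-nitrogen double bond in the product, and the product carries no formal charges.

The barriers told here are electronic energies, all at B3LYP-D3(BJ)/def2-SVP; every structure stays as optimised in the gas phase; a solvent model changes the energy alone; a barrier is counted from the reactant at its lowest located minimum. In the gas phase this step's barrier is 11.6 kcal/mol; in a conductor-like polarizable continuum model of acetonitrile it is 12.5 kcal/mol, a shift of +0.9 kcal/mol with the change of medium. Taking the 166 counted steps of the class together, the barrier shifts by a median of +1.2 kcal/mol, in eight of ten steps by +0.8 kcal/mol to +1.5 kcal/mol; this step, itself counted, lies within that span. Should a further step of the class come up, to get the barrier in the conductor-like model of acetonitrile, add 1.2 kcal/mol to the one in the gas phase, the margin being 0.4 kcal/mol, the span's greatest distance from the median; what the margin covers is the shift's spread among the counted steps, not a model's error. On the present step 11.6 kcal/mol plus 1.2 kcal/mol comes out at 12.8 kcal/mol; the calculation in the conductor-like model of acetonitrile gives 12.5 kcal/mol; the gap, 0.3 kcal/mol, lies inside the margin; without the 1.2 kcal/mol of the rule the gap is 0.9 kcal/mol.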